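Where does the moving atom stand at the top of the climb in `C[C:10]#[N+:7][N-:2][CH:6]=[C:9](C)[CH3:5]>>C/[CH:10]=[N:7]/[N:2]=[CH:6]\[C:9](C)=[CH2:5]`? As drawn, from left to right, this step is a [1,6] shift of hydrogen from a methyl group, cis to the dipole on the far carbon of the vinyl group, to the nitrile carbon of an N-vinyl nitrile imine, giving an azine. This shift is one of two rival steps of this nitrile imine, and this calculation does not show it to beat the other, ring closure to a 4H-pyrazole.

Before any number, the drawing has to be read. On the left, N7 carries the plus charge and N2 the minus charge. C10 bears a methyl group and is triple-bonded to N7. N2 is bonded to C6, and C6 is double-bonded to C9. C9 carries two methyl groups, and C5 of one of them holds H5. One bond forms, H5-C10, and one breaks, H5-C5. The drawing also rewrites the chain between them. C5-C9 rises to a double bond, C6-N2 rises to a double bond, and C9-C6 drops to a single bond. N7-C10 is drawn triple on the left and double on the right.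

What has to be known, then, is the geometry around H5 at the saddle point. The optimised structure has H5-C10 at 1.38 Å and H5-C5 at 1.35 Å at the transition state. Lengths alone leave open how far each bond has changed. Bond orders are Wiberg bond orders in the IAO basis and charges are IAO charges, at B3LYP-D3(BJ)/def2-SVP. For the moving atom, the calculation finds H5-C10 with a bond order of 0.43 at the transition state and H5-C5 with a bond order of 0.49. What share of the change does that represent? H5-C10 has made 47% of its change in bond order, and H5-C5 has made 49% of its change in bond order. Does one of these two bonds stand ahead of the other? H5-C5 and H5-C10 are about equally far along at the transition state.

And the chain between the two carbons? It has C5-C9 with a bond order of 1.28 at the transition state and C6-N2 with a bond order of 1.33. Beside them stand C9-C6 with a bond order of 1.48 and N7-C10 with a bond order of 1.96.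

Does the charge on the moving atom change on the way up? The calculation has a charge of 0.13 e on H5 at the reactant end of the path and a charge of 0.12 e on H5 at the transition state.

Where between reactant and product does this point lie? The saddle point is central, and along the path the bonds change in one stage.

Only now comes the question of height. Unless something else is named, barriers are counted from the reactant at its lowest located minimum and given in electronic energy, in the gas phase, at ωB97X-D/def2-SVP//B3LYP-D3(BJ)/def2-SVP. The climb comes out as a barrier that comes to 26.4 kcal/mol above the reactant at its lowest located minimum, in electronic energy at ωB97X-D/def2-SVP//B3LYP-D3(BJ)/def2-SVP in the gas phase. And where does the step end? Its end point is given by a -19.9 kcal/mol reaction energy between the reactant and the product, each at its lowest located minimum, in electronic energy at ωB97X-D/def2-SVP//B3LYP-D3(BJ)/def2-SVP in the gas phase.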